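The forecaster thought first of a four-centre exchange, in which the lone pair on the imine nitrogen would attack the carbonyl carbon of the acid. What do the drawn structures themselves say? The reactants are `O[C:2](O)=[O:8]` and `C=[N:6][CH:4]=C`, and the product is the single molecule `C=[N:6][C:2](O)(O)[O:8][CH:4]=C`. Between these pictures C2-N6 forms, O8-C4 forms and C4-N6 breaks. C2-O8, drawn double in the reactant, drops to a single bond in the product. The four reacting atoms C2, N6, C4 and O8 make up a ring of four atoms at the saddle point.

How high would such a ring sit? The forecaster reasoned that a nearly square arrangement would give poor overlap between the forming and breaking bonds. It reasoned, mistakenly, that the breaking carbon-nitrogen bond would be strengthened by conjugation with the nitrogen lone pair; that pair lies in the plane of the imine, and it is the imine π bond that conjugates with the vinyl group. The forecaster judged that the nitrogen would be only a moderate nucleophile, and it thought that the two hydroxyl groups would deactivate the carbonyl carbon toward attack. A very high barrier was therefore expected.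

Where would the saddle point stand between the two sides? The forecaster assumed that the product would give back little of the energy spent, so it guessed a central transition state. For the geometry, the forecaster expected the new carbon-nitrogen bond to be largely made and the old one to be strongly stretched.

What has to be known first is the geometry of the ring. The calculation gives C2-N6 at 1.49 Å and O8-C4 at 1.74 Å and C4-N6 at 1.74 Å at the transition state. Lengths alone do not tell how much of each bond exists, and for that a convention is needed: the charges are IAO charges and the bond orders are of Wiberg's kind, in the IAO basis, at B3LYP-D3(BJ)/def2-SVP on the data set's geometries. With it the calculation gives a bond order of 0.85 for C2-N6 at the transition state, a bond order of 0.54 for O8-C4 and a bond order of 0.59 for C4-N6. The former carbonyl bond shows a bond order of 1.07 for C2-O8. How far has each bond come? On the new bond to nitrogen: C2-N6 has made 87% of its change in bond order. On the other two: O8-C4 has made 53% of its change in bond order, and C4-N6 has made 49% of its change in bond order. O8-C4 and C4-N6 are about equally far along at the transition state. Over the ring as a whole, on average the three forming and breaking bonds stand at 63% of their change in bond order at the transition state.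

Where does the charge sit in this ring? The calculation gives a charge of 0.64 e on C2 and a charge of -0.51 e on O8, beside a charge of 0.10 e on C4 and a charge of -0.08 e on N6.

Now the energies, and before them the question of what they refer to: the level is B3LYP-D3/TZVP in the gas phase and the energies are given in electronic energy, unless something else is named; a barrier is counted from the separate reactants, each as the data set optimised it on its own. The energies are the RGD1 data set's own, at B3LYP-D3/TZVP; the set assigned the saddle point to this reaction with a trained classifier and reports no path followed from it at a DFT level; bond orders and charges are ours, at B3LYP-D3(BJ)/def2-SVP on the data set's geometries. For the climb to the four-membered ring the calculation gives a barrier of 55.7 kcal/mol in electronic energy at B3LYP-D3/TZVP in the gas phase (above the separate reactants, each as the data set optimised it on its own). What separates the two sides? The calculation gives a reaction energy of 4.5 kcal/mol in electronic energy at B3LYP-D3/TZVP in the gas phase (between the molecules of the two sides, each as the data set optimised it on its own). For the back reaction it gives a reverse barrier of 51.2 kcal/mol in electronic energy at B3LYP-D3/TZVP in the gas phase (above the product as the data set optimised it on its own).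

The guesses can now be held against these numbers, one at a time. On the height: the blind forecast of 58.0 kcal/mol for the barrier in electronic energy at B3LYP-D3/TZVP in the gas phase (above the separate reactants, each as the data set optimised it on its own) came out 2.3 kcal/mol too high. On the forming bond to nitrogen: the blind forecast of 1.65 Å for C2-N6 at the transition state came out 0.16 Å too long. On the breaking bond: the forecast of 1.98 Å for C4-N6 came out 0.24 Å too long. On the place of the saddle point between the two sides: the blind forecast that the transition state would be central does not hold: the transition state is late. A second calculation, at the more reliable ωB97M-V/def2-TZVP//B3LYP-D3(BJ)/def2-SVP and with each molecule at its lowest located minimum, gives this step a forward barrier of 64.7 kcal/mol.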